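`CC(C)(C1CC1)[C:2]#[CH:8].C1CO[BH:3]O1>>CC(C)(C1CC1)/[CH:2]=[CH:8]/[B:3]1OCCO1`

`CC(C)(C(F)(F)F)[C:2]#[CH:8].C1CO[BH:3]O1>>CC(C)(C(F)(F)F)/[CH:2]=[CH:8]/[B:3]1OCCO1`

One class holds both reactions shown: taken from left to right as drawn, either one is a hydroboration of an alkyne by a free monomeric borane, boron and hydrogen adding to one side over four centres.

The cyclopropyl member and the trifluoromethyl member have the same borane on the left-hand side: a five-membered ring of one boron atom, two oxygen atoms and two carbon atoms. Its boron atom, B3, carries the hydrogen atom H3. Beside the borane stands, in each member, a terminal alkyne, with C8 at the end of the chain and C2 bonded to a carbon atom that carries two methyl groups. The right-hand side of each reaction holds one molecule, an alkene. On that side C8-B3 is a new bond, joining the boron ring to C8, and C2-H3 is a new bond, placing H3 on C2. B3-H3 is gone. C8-C2, triple on the left-hand side, is double on the right-hand side. The one changed group is the cyclopropyl group of the cyclopropyl member, which stands in the place of the trifluoromethyl group of the trifluoromethyl member. On both sides of each reaction, this group is bonded to the carbon atom with the two methyl groups. That one carbon atom lies between the group and C2, and the group stands on no atom whose bonds change, but on a neighbour of one.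

For both members the reaction energy is taken between the separate, relaxed molecules of the two sides, right-hand side less left-hand side; only the level changes; the reaction energies stay electronic and in the gas phase; two reaction energies within 1.0 kcal/mol of each other are too close to call; otherwise the more negative one is named as the lower; the structures of reactants and products were optimised once, at B3LYP-D3(BJ)/def2-SVP, and both levels use them.

Taken at B3LYP/def2-SVP, the reaction energy is -47.0 kcal/mol in the cyclopropyl member's case and -50.0 kcal/mol in the trifluoromethyl member's: the trifluoromethyl member is lower in reaction energy by 3.0 kcal/mol.

The reaction energies at B3LYP-D3(BJ)/def2-SVP are -51.8 kcal/mol (the cyclopropyl member) and -54.5 kcal/mol (the trifluoromethyl member): the trifluoromethyl member is lower in reaction energy by 2.7 kcal/mol.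

Run the trifluoromethyl member's reaction forwards and the cyclopropyl member's backwards, on paper: the energy of that exchange is the trifluoromethyl member's reaction energy less the cyclopropyl member's.

As the level changes, the cyclopropyl member's reaction energy shifts by -4.8 kcal/mol, the trifluoromethyl member's by -4.5 kcal/mol; the difference was -3.0 kcal/mol and becomes -2.7 kcal/mol: a change of 0.3 kcal/mol.

For 90 counted pairs from 68 reactions of the class, one reaction energy shifts by 5.5 kcal/mol and a pair's difference by 0.4 kcal/mol (median sizes); in eight pairs out of ten the difference changes by 1.3 kcal/mol at most; for the 59 pairs that can be ranked at B3LYP/def2-SVP, the ranking at B3LYP-D3(BJ)/def2-SVP is the same in 49, reversed in 2 and too close to call in 8; this pair was itself counted for the class.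

On a further pair from this class, take the difference as it stands at B3LYP/def2-SVP and use that value at B3LYP-D3(BJ)/def2-SVP: eight pairs out of ten stay within 1.3 kcal/mol; in 49 of the 59 ranked pairs the lower member stays the same; for a single reaction energy the median shift is 5.5 kcal/mol: at least twice a difference's 0.4 kcal/mol; what is measured is the change of level, not the error of either level.

Held against that rule, this pair's difference changes by 0.3 kcal/mol, within the rule's 1.3 kcal/mol; the ranking is the same both times: the trifluoromethyl member lies lower at B3LYP/def2-SVP and at B3LYP-D3(BJ)/def2-SVP.

How often such an estimate holds was counted on some computed cases of the class; for further cases it may hold less often.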